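At the reactant end of the path, before any bond has started to change, there are still two molecules. One is the azine `[cH:5]1[cH:6][n:1][n:3][cH:11][n:4]1`, the other the alkene `O=C(c1ccco1)[CH:8]=[CH2:7]`. The whole step as drawn runs `[cH:5]1[cH:6][n:1][n:3][cH:11][n:4]1.O=C(c1ccco1)[CH:8]=[CH2:7]>>O=C(c1ccco1)[C@@H:8]1[C@H:11]2[N:3]=[N:1][C@H:6]([CH:5]=[N:4]2)[CH2:7]1`.

The step drawn here, read from left to right, is a Diels-Alder reaction of an azine with an alkene.

What is the azine? It is a six-membered ring of three carbons and three nitrogens. Going round it, the atoms are C5, C6, N1, N3, C11 and N4, and N4 closes the ring back to C5. N1 and N3 are neighbours, while N4 stands between C11 and C5. Each of the three ring carbons carries one hydrogen and no other group.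

What is the alkene? Its double bond is C7-C8. C7 is a methylene end with two hydrogens. C8 carries one hydrogen and a carbonyl group, and the carbonyl carbon is bonded in turn to a furan ring, at the ring carbon next to the furan oxygen. The alkene is therefore a ketone, with the carbonyl group directly on one alkene carbon.

Which atoms meet? Two bonds form: C6-C7 and C11-C8. No bond breaks in the step as drawn. C6 and C11 lie three ring bonds apart along the path through N1 and N3, and also along the path through C5 and N4. The methylene end C7 goes to C6, and C8, with its carbonyl group, goes to C11.

What stands beside these atoms? C6 has one nitrogen, N1, and one carbon, C5, as ring neighbours. C11 has two nitrogens, N3 and N4. On the alkene side, C8 bears the carbonyl group and C7 bears hydrogens alone.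

What becomes of the other bonds? C7-C8 drops to a single bond. In the ring, C6-N1, N3-C11, C5-C6 and C11-N4 each drop to a single bond, while N1-N3 and C5-N4 each rise to a double bond.

What does the product look like? It is bicyclic. C6 and C11 are the bridgeheads, each with one hydrogen, and three bridges of two atoms join them: N1 and N3, C5 and N4, C7 and C8. The carbonyl group and the furan ring stay on C8, unchanged.

At B3LYP-D3(BJ)/def2-SVP in the gas phase: electronic energies, counted from the complex of the two partners; a bond's progress is the share made of its change in Wiberg bond order between the path's two ends. 19.8 kcal/mol is the barrier, -8.6 kcal/mol the reaction energy. At the saddle point C6-C7 measures 2.04 Å (bond order 0.46) and C11-C8 measures 2.22 Å (bond order 0.34).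

At the saddle point the two forming bonds have come 42% of their way on the mean; its class, 210 steps computed alike, has a median of 42%, with eight of ten from 39% to 44%: this step lies inside that span. Halved at the median of their reaction energies, -7.0 kcal/mol, these steps show a median of 41% at the saddle points of the more downhill half and of 43% in the other half: in this class the bonds have come less far at the saddle points of the more downhill steps; this step is of the more downhill half. Taken class by class, 87 classes computed alike: the classes' saddle points lie at a median of 27% in the third with the most downhill median reaction energies (-107.9 kcal/mol to -31.5 kcal/mol), 39% in the middle third, 51% in the third at the uphill end (-9.5 kcal/mol to +39.7 kcal/mol); this step's class, at -7.0 kcal/mol, belongs to the last third; for related steps textbooks know this direction, the more downhill the earlier the saddle point, as the Hammond postulate. Within 3 points of the median of this step's class: there lie eight of ten or more of its steps, and so much a next step of the class has to allow for; less far the more downhill that next step is. This step's reaction energy is better taken from ωB97M-V/def2-TZVP, which on the same geometries gives -14.0 kcal/mol. At ωB97M-V/def2-TZVP the median reaction energy for this step's class would be about -13 kcal/mol in place of -7.0 kcal/mol.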